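In `N#C[C:9]1=[CH:1][CH2:6][S:5][CH:2]=[CH:3]1>>N#C/[C:9]([CH:1]=[CH2:6])=[CH:3]/[CH:2]=[S:5]`, S5-C6 has to break, and no bond forms between atoms that were unconnected. Around that cleavage the drawing redistributes the remaining bonds: C6-C1, C9-C3 and S5-C2 each rise to a double bond, and C1-C9 and C3-C2 each drop to a single bond. The cyano group stands on C9 on both sides of the arrow, and the ring of six atoms, S5, C2, C3, C9, C1 and C6, exists on the left alone. As drawn, from left to right, this step is a six-electron ring opening of a 2H-thiopyran, in which the bond from sulfur to the saturated ring carbon breaks, to an open-chain thiocarbonyl compound with a cis middle double bond.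

This discussion concerns one saddle point. That structure and the minima on both sides were optimised at B3LYP-D3(BJ)/def2-SVP, and every other level named here is a single point on those structures. How high is the barrier to cleaving S5-C6 at the level of the geometry? What energy separates the ring from the open chain? How far do those two numbers differ from level to level, with the basis set exchanged and then with the functional exchanged?

Unless something else is named, an energy here is an electronic energy at B3LYP-D3(BJ)/def2-SVP in the gas phase and a barrier is counted from the reactant at its lowest located minimum. For the step as drawn, the calculation gives a barrier of 25.3 kcal/mol above the reactant at its lowest located minimum, in electronic energy at B3LYP-D3(BJ)/def2-SVP in the gas phase. The two minima carry a reaction energy that comes to 15.2 kcal/mol between the reactant and the product, each at its lowest located minimum, in electronic energy at B3LYP-D3(BJ)/def2-SVP in the gas phase. These two values serve as the reference for what comes next.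

Two single points keep the functional of the geometry and exchange the basis set. One of them assigns the step a barrier of 25.0 kcal/mol above the reactant at its lowest located minimum, in electronic energy at B3LYP-D3(BJ)/6-31G(d)//B3LYP-D3(BJ)/def2-SVP in the gas phase. For the two minima, the same single point yields a reaction energy that comes to 14.3 kcal/mol between the reactant and the product, each at its lowest located minimum, in electronic energy at B3LYP-D3(BJ)/6-31G(d)//B3LYP-D3(BJ)/def2-SVP in the gas phase. With B3LYP-D3(BJ)/def2-SVP as the reference, B3LYP-D3(BJ)/6-31G(d)//B3LYP-D3(BJ)/def2-SVP moves the barrier, counted from the reactant at its lowest located minimum, by no more than 0.3 kcal/mol, in electronic energy in the gas phase: the two values count as about the same. The other basis set of this pair brings a barrier of 25.9 kcal/mol above the reactant at its lowest located minimum, in electronic energy at B3LYP-D3(BJ)/def2-TZVP//B3LYP-D3(BJ)/def2-SVP in the gas phase. Its counterpart for the two ends of the step is a reaction energy that comes to 15.1 kcal/mol between the reactant and the product, each at its lowest located minimum, in electronic energy at B3LYP-D3(BJ)/def2-TZVP//B3LYP-D3(BJ)/def2-SVP in the gas phase. With B3LYP-D3(BJ)/def2-SVP as the reference, B3LYP-D3(BJ)/def2-TZVP//B3LYP-D3(BJ)/def2-SVP moves the barrier, counted from the reactant at its lowest located minimum, by no more than 0.6 kcal/mol, in electronic energy in the gas phase: the two values count as about the same.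

The remaining two single points replace the functional of the geometry: the series turns to M06-2X/6-311+G(d,p), then to M06-2X/def2-TZVP. The structures stay those already named. On the saddle point the computed value is a barrier of 31.0 kcal/mol above the reactant at its lowest located minimum, in electronic energy at M06-2X/6-311+G(d,p)//B3LYP-D3(BJ)/def2-SVP in the gas phase. The ring and the open chain are separated by a reaction energy that comes to 18.4 kcal/mol between the reactant and the product, each at its lowest located minimum, in electronic energy at M06-2X/6-311+G(d,p)//B3LYP-D3(BJ)/def2-SVP in the gas phase. With B3LYP-D3(BJ)/def2-SVP as the reference, M06-2X/6-311+G(d,p)//B3LYP-D3(BJ)/def2-SVP gives a barrier, counted from the reactant at its lowest located minimum, that is 5.7 kcal/mol higher, in electronic energy in the gas phase. The series closes with a barrier of 32.3 kcal/mol above the reactant at its lowest located minimum, in electronic energy at M06-2X/def2-TZVP//B3LYP-D3(BJ)/def2-SVP in the gas phase. Beside it stands a reaction energy that comes to 19.3 kcal/mol between the reactant and the product, each at its lowest located minimum, in electronic energy at M06-2X/def2-TZVP//B3LYP-D3(BJ)/def2-SVP in the gas phase. With B3LYP-D3(BJ)/def2-SVP as the reference, M06-2X/def2-TZVP//B3LYP-D3(BJ)/def2-SVP gives a barrier, counted from the reactant at its lowest located minimum, that is 7.0 kcal/mol higher, in electronic energy in the gas phase.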